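Question: for the step `CC(=O)OCC[S:4]C.N#C[CH2:6][Br:8]>>CC(=O)OCC[S@+:4](C)[CH2:6]C#N.[Br-:8]`, how high is the barrier, and what does the transition state look like?

The forecaster thought of the lone pair on S4 attacking C6 as soon as it saw the structures, with Br8 leaving as bromide in a bimolecular substitution.

As drawn, from left to right, this step is a bimolecular alkylation of a sulfide by an alkyl halide to a sulfonium salt.

Partner A is `C[S:4]CCOC(C)=O`, which bears S4, and partner B is `N#C[CH2:6][Br:8]`, which bears C6 and Br8. In partner A, S4 carries a methyl group and a two-carbon chain that ends on the oxygen of the ester group. In partner B, C6 is a methylene carbon between the cyano group and Br8. S4-C6 forms and C6-Br8 breaks. On the product side S4 has three carbon neighbours and a positive formal charge, while bromine stands alone as the bromide ion.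

The forecaster reasoned that the distant ester group should dull the sulfur lone pair only slightly. It expected the sulfur to be a fairly soft and moderately strong nucleophile. It also expected the cyano group to stabilise C6 at the transition state through conjugation, and it thought bromide a good leaving group. These features should give a barrier below that of a plain primary alkyl bromide. The forecaster argued that the charge separated along the way should add to the climb. The forecaster concluded that the barrier should lie where those two arguments balance.

For the geometry, the forecaster pictured a transition state with C6-Br8 stretched beyond its normal length and S4-C6 still longer than its final value. It reasoned that the product ions would be held by the medium and that the cyano group would assist at carbon. It concluded that the transition state should be central rather than late.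

Now the calculation, beginning with the shape of the path. The path runs in one stage, and the saddle point shows a single imaginary frequency of 414i cm-1. S4-C6 makes up 53% of the stretching of the two forming and breaking bonds in the imaginary mode, and C6-Br8 makes up 47% of the stretching of the two forming and breaking bonds in the imaginary mode.

The lengths come next. The bond that breaks begins with a C6-Br8 distance of 1.98 Å at the reactant end of the path. The optimised saddle point has a C6-Br8 distance of 2.52 Å at the transition state. The forecast of 2.45 Å for C6-Br8 was 0.07 Å too short, which counts as a hit.

The bond that forms ends as an S4-C6 distance of 1.83 Å at the product end of the path. The saddle point has an S4-C6 distance of 2.45 Å at the transition state. The forecast of 2.35 Å for S4-C6 was 0.10 Å too short, which counts as a hit.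

The next question concerns the bonding itself: the bond orders are of Wiberg's kind, in the IAO basis and the charges are IAO charges, at B3LYP-D3(BJ)/ma-def2-SVP (with p functions on hydrogen). The saddle point carries S4-C6 with a bond order of 0.40 at the transition state and C6-Br8 with a bond order of 0.43. Measured between the two ends of the path, S4-C6 has covered 41% of the way to its product bond order, and C6-Br8 has covered 56% of the way to its product bond order. On average the two forming and breaking bonds stand at 48% of their change in bond order, and the calculation adds a synchronicity of 0.85 at the transition state. The blind forecast that the transition state would be central holds: the saddle point is central.

That leaves the energies. Barriers are counted from the separated molecules; unless something else is named they are given in free energy (low modes after Grimme, 1 atm), in a conductor-like polarizable continuum model of acetonitrile, at ωB97M-V/def2-TZVP//B3LYP-D3(BJ)/ma-def2-SVP (with p functions on hydrogen); the geometries were optimised in that medium too.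

The frontier orbitals open this part. Partner A has the HOMO of partner A at -6.3 eV at B3LYP-D3(BJ)/ma-def2-SVP (with p functions on hydrogen), and partner B has the LUMO of partner B at -1.8 eV at B3LYP-D3(BJ)/ma-def2-SVP (with p functions on hydrogen). Of the two possible pairings, the gap from the HOMO of partner A to the LUMO of partner B at B3LYP-D3(BJ)/ma-def2-SVP (with p functions on hydrogen), 4.5 eV, is smaller than the gap from the HOMO of partner B to the LUMO of partner A at B3LYP-D3(BJ)/ma-def2-SVP (with p functions on hydrogen), 7.9 eV.

The cost of reshaping the partners for the saddle point is the next item: the electronic distortion energy of partner A at B3LYP-D3(BJ)/ma-def2-SVP (with p functions on hydrogen) in a conductor-like polarizable continuum model of acetonitrile, 1.9 kcal/mol, is smaller than that of partner B, 25.6 kcal/mol. Set against that cost stands an electronic interaction energy of -18.9 kcal/mol between the two distorted partners at the transition state at B3LYP-D3(BJ)/ma-def2-SVP (with p functions on hydrogen) in a conductor-like polarizable continuum model of acetonitrile.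

For the step as a whole, the calculation reports a reaction energy in free energy (low modes after Grimme, 1 atm) between the separate, relaxed molecules of the two sides at ωB97M-V/def2-TZVP//B3LYP-D3(BJ)/ma-def2-SVP (with p functions on hydrogen) in a conductor-like polarizable continuum model of acetonitrile that comes to 5.2 kcal/mol.

The climb itself remains. The step has a barrier in electronic energy above the separated molecules at B3LYP-D3(BJ)/ma-def2-SVP (with p functions on hydrogen) in a conductor-like polarizable continuum model of acetonitrile that comes to 8.7 kcal/mol. The answer to the question of height is a barrier in free energy (low modes after Grimme, 1 atm) above the separated molecules at ωB97M-V/def2-TZVP//B3LYP-D3(BJ)/ma-def2-SVP (with p functions on hydrogen) in a conductor-like polarizable continuum model of acetonitrile that comes to 31.4 kcal/mol. The blind forecast of 19.0 kcal/mol for the barrier in free energy (low modes after Grimme, 1 atm) above the separated molecules at ωB97M-V/def2-TZVP//B3LYP-D3(BJ)/ma-def2-SVP (with p functions on hydrogen) in a conductor-like polarizable continuum model of acetonitrile was 12.4 kcal/mol too low.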